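Student: Which bonds have to be made and broken in this step, `CCC[S@:6]([CH2:9][C:4](C)=[CH2:7])=[N:2]C(C)=O>>CCC[S:6][N:2](C(C)=O)[CH2:7][C:4](C)=[CH2:9]`?

Tutor: C7-N2 has to be made and C9-S6 has to be broken. The step drawn here, read from left to right, is a [2,3] rearrangement of an allyl sulfilimine to an N-allyl sulfenamide. In the reactant, the sulfilimine, S6 has three partners: a propyl group, the methylene carbon C9, and N2, to which it is drawn with a double bond. N2 carries an acetyl group, joined through its carbonyl carbon. C9 is bonded to C4, which bears a methyl group and a double bond to the methylene end C7. Counted from C9, the new bond on nitrogen reaches C7, two bonds along through C4. C4-C9 rises to a double bond and C7-C4 drops to a single bond. The sulfur-nitrogen bond, drawn double in the reactant, is drawn single in the product, the sulfenamide, where S6 has two partners, N2 and the propyl group. S6 carries a stereo mark in the reactant and none in the product.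

Every barrier is taken from the reactant at its lowest located minimum; one level serves throughout, B3LYP-D3(BJ)/def2-SVP, and the energies are electronic; nothing was optimised in a solvent model: the gas-phase geometries are kept, and the energy in such a model is computed on them as they are. This step has a barrier of 15.9 kcal/mol in a conductor-like polarizable continuum model of acetonitrile and one of 15.2 kcal/mol in the SMD (solvation model based on density) continuum model of acetonitrile, and the shift is -0.7 kcal/mol. With 70 steps of this class counted, the barrier shifts by a median of -0.7 kcal/mol, in eight of ten steps by -0.8 kcal/mol to -0.4 kcal/mol; this step, itself counted, lies within that span. For a further step that belongs to this class, the barrier in the SMD model of acetonitrile is estimated as the one in the conductor-like model of acetonitrile less 0.7 kcal/mol; that estimate has a margin of 0.3 kcal/mol (so far does the span reach from its median); that margin is on the change of model alone. For the step at hand, 15.9 kcal/mol less 0.7 kcal/mol gives 15.2 kcal/mol, the very value computed in the SMD model of acetonitrile, to the tenth; the barrier in the conductor-like model of acetonitrile, left as it is, lies 0.7 kcal/mol from the value computed in the SMD model of acetonitrile. On the same geometries the more reliable ωB97M-V/def2-TZVP puts this step's gas-phase barrier 11.9 kcal/mol higher than B3LYP-D3(BJ)/def2-SVP does.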